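The fluoro member: `F/[CH:5]=[CH:9]/[CH2:4][SiH3:8]>>F[C@H:5]([CH:9]=[CH2:4])[SiH3:8]`. The 4-(trifluoromethyl)phenyl member: `FC(F)(F)c1ccc(/[CH:5]=[CH:9]/[CH2:4][SiH3:8])cc1>>FC(F)(F)c1ccc([C@@H:5]([CH:9]=[CH2:4])[SiH3:8])cc1`.

The two reactions drawn here belong to one class: read from left to right, each is a 1,3-silyl shift of an allylsilane.

The fluoro member and the 4-(trifluoromethyl)phenyl member differ in one group, the one on C5. In the fluoro member that group is a fluorine atom; in the 4-(trifluoromethyl)phenyl member it is a benzene ring, joined to C5 through one ring carbon and carrying a trifluoromethyl group on the ring carbon opposite. The rest of the two reactants is drawn alike: a three-carbon chain C5, C9, C4, with a double bond between C5 and C9, a hydrogen on each of those two carbons, and a methylene carbon C4 that holds a silyl group through Si8. In each reaction the Si8-C5 bond forms and the Si8-C4 bond breaks. C9-C5 drops to a single bond and C4-C9 rises to a double bond. The changed group sits directly on a reacting atom: C5 is the carbon where the new bond to silicon forms. The products are drawn with C4 as the methylene end of a vinyl group on C5, and with C5 carrying four different groups: hydrogen, the silyl group, the vinyl group and the changed group, which is fluorine in the fluoro member's product and the substituted benzene ring in the 4-(trifluoromethyl)phenyl member's.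

Which barrier is the lower is said only for gaps over 1.0 kcal/mol; the geometries come from B3LYP-D3(BJ)/def2-SVP for both kinds of energy, the harmonic frequencies from the same level; the level and the medium stay the same throughout: B3LYP-D3(BJ)/def2-SVP, in the gas phase; both members' barriers are counted from the reactant at its lowest located minimum; a zero-point-corrected energy holds the electronic energy and the zero-point energy of the harmonic vibrations. In electronic energy, the fluoro member has a barrier of 55.7 kcal/mol and the 4-(trifluoromethyl)phenyl member one of 47.5 kcal/mol; the gap is 8.2 kcal/mol, and the lower barrier is the 4-(trifluoromethyl)phenyl member's. The fluoro member comes to a barrier of 54.4 kcal/mol in the zero-point-corrected energy, the 4-(trifluoromethyl)phenyl member to one of 46.5 kcal/mol; the gap is 7.9 kcal/mol, and the lower barrier is the 4-(trifluoromethyl)phenyl member's. The change from electronic energy to the zero-point-corrected energy moves the fluoro member's barrier by -1.3 kcal/mol and the 4-(trifluoromethyl)phenyl member's by -1.0 kcal/mol; the 4-(trifluoromethyl)phenyl member's barrier less the fluoro member's makes a gap of -8.2 kcal/mol before the change and of -7.9 kcal/mol after, a move of 0.3 kcal/mol. Over 257 counted pairs, made of 198 reactions of this class, the same change of the kind of energy moves a barrier by 1.0 kcal/mol in the median and a pair's gap by 0.1 kcal/mol, sizes without sign; eight of ten gaps move by 0.2 kcal/mol or less; 166 of the pairs have a gap that is called in electronic energy: in the zero-point-corrected energy the order is kept in 160 of these, turned round in none and too close to call in 6; this pair is among those counted. Should a further pair of this class come up, the estimate of the gap in the zero-point-corrected energy is the gap in electronic energy, to within 0.2 kcal/mol in eight cases of ten; against a gap's 0.1 kcal/mol, a barrier's own median move is 1.0 kcal/mol: twice as much or more; these numbers leave aside how near the harmonic treatment comes to the truth. This pair's gap moves by 0.3 kcal/mol, beyond the allowance of 0.2 kcal/mol; the order of the two holds, with the 4-(trifluoromethyl)phenyl member the lower in electronic energy as in the zero-point-corrected energy.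

How often such an estimate holds was counted on some computed cases of the class; for further cases it may hold less often.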